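`FC(F)[C:7]#[N+:5][S-:3].CC(=O)O[CH:1]=[C:9](C)C>>CC(=O)O[C@H:1]1[C:7](C(F)F)=[N:5][S:3][C:9]1(C)C`

`[CH:7]#[N+:5][S-:3].CC(=O)O[CH:1]=[C:9](C)C>>CC(=O)O[C@@H:1]1[CH:7]=[N:5][S:3][C:9]1(C)C`

Each of the two reactions drawn here, read from left to right, is a 1,3-dipolar cycloaddition of a nitrile sulfide to an alkene.

One change separates the two reactions, and it sits on C7: the difluoromethyl member carries a difluoromethyl group there, the hydrogen member a hydrogen. Everything else in the two reactions is the same. The products are drawn with opposite configurations at C1, but the hand is arbitrary: each reaction gives both mirror images of its product. The nitrile sulfide is a three-atom chain: C7 triple-bonded to N5, N5 singly bonded to S3, with a formal positive charge on N5 and a formal negative charge on S3. In the alkene partner, C1-C9 is the double bond; C1 carries the acetate oxygen and one hydrogen, and C9 carries two methyl groups. Two bonds form, C7-C1 and S3-C9, so the ends of the chain close onto the two alkene carbons. No bond breaks as drawn. C1-C9 drops to a single bond, C7-N5 is drawn double in the product, and the formal charges are gone. The changed group therefore stands directly on a reacting atom, one that gains a bond. Each product is a neutral five-membered ring of three carbons, one nitrogen and one sulfur. Going round it: C1, C7, N5, S3, C9. The acetate stays on C1, the methyl groups stay on C9, and the varied group stays on C7.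

The kind of energy and the level stay the same throughout: electronic energy, at B3LYP-D3(BJ)/def2-SVP; either member's barrier starts from the separated molecules; no structure is optimised anew in the solvent model: the geometries are the gas-phase ones; two barriers that lie 1.0 kcal/mol or less apart count as too close to call.

In the gas phase the calculation gives 2.9 kcal/mol for the difluoromethyl member and 6.5 kcal/mol for the hydrogen member; the gap is 3.6 kcal/mol, and the lower barrier is the difluoromethyl member's.

The barriers in a conductor-like polarizable continuum model of acetonitrile are 5.7 kcal/mol for the difluoromethyl member and 9.9 kcal/mol for the hydrogen member: the difluoromethyl member has the lower barrier, by 4.2 kcal/mol.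

From the gas phase to the conductor-like model of acetonitrile the difluoromethyl member's barrier moves by +2.8 kcal/mol and the hydrogen member's by +3.4 kcal/mol; the gap, the hydrogen member's barrier less the difluoromethyl member's, goes from +3.6 kcal/mol to +4.2 kcal/mol: a move of 0.6 kcal/mol.

Across 522 counted pairs of 364 reactions in this class, the same change of medium moves a barrier by 2.9 kcal/mol in the median and a pair's gap by 0.6 kcal/mol, sizes without sign; eight of ten gaps move by 1.2 kcal/mol or less; the order that is called in the gas phase, in 284 pairs, stands in the conductor-like model of acetonitrile in 235, is turned round in 1 and is too close to call in 48; this pair is among those counted.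

When a further pair of the class is taken up, the gap in the gas phase carries over to the conductor-like model of acetonitrile as it is, within 1.2 kcal/mol in eight cases of ten; against a gap's 0.6 kcal/mol, a barrier's own median move is 2.9 kcal/mol: twice as much or more; these numbers are on the change of medium alone, not on how true the continuum model is.

The gap of this pair moves by 0.6 kcal/mol, which lies within the 1.2 kcal/mol that covers eight cases of ten; and the order stands: the lower barrier is the difluoromethyl member's in the gas phase and in the conductor-like model of acetonitrile.

How often such an estimate holds was counted on some computed cases of the class; for further cases it may hold less often.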